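`FC(F)(F)[C@H:9]1[CH2:10][C@H:7]2[CH:11]=[CH:8][C@@H:3]1[CH:1]=[CH:5]2`

Bonds to track: C7-C10 and C3-C9, both in the reactant of `FC(F)(F)[C@H:9]1[CH2:10][C@H:7]2[CH:11]=[CH:8][C@@H:3]1[CH:1]=[CH:5]2>>FC(F)(F)[CH:9]=[CH2:10].[cH:7]1[cH:11][cH:8][cH:3][cH:1][cH:5]1`. The step drawn here, read from left to right, is a retro-Diels-Alder loss of an alkene from a bicyclooctadiene to an arene.

One molecule on the left, two on the right. The reactant `FC(F)(F)[C@H:9]1[CH2:10][C@H:7]2[CH:11]=[CH:8][C@@H:3]1[CH:1]=[CH:5]2` is a bicycle with C3 and C7 as its bridgeheads, each carrying one hydrogen. Three two-carbon bridges join them: C9 and C10 form the saturated one, while C11-C8 and C1-C5, both drawn double, form the other two. C9 bears the trifluoromethyl group and one hydrogen, and C10 is a methylene. Both tracked bonds break, which cuts the saturated bridge loose at both of its ends. C9-C10 rises to a double bond, giving the alkene `C=CC(F)(F)F`. The six remaining carbons, C7, C11, C8, C3, C1 and C5, make up the ring of benzene `[cH:7]1[cH:11][cH:8][cH:3][cH:1][cH:5]1`. C7-C11, C7-C5, C8-C3 and C3-C1 are drawn single in the reactant, and in the product they are drawn alike with C11-C8 and C1-C5, as the six ring bonds. C3 and C7 each end up with two carbon neighbours and their hydrogen.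

The barriers told here are electronic energies, all at B3LYP-D3(BJ)/def2-SVP; a solvent model enters by single points alone, on the geometries optimised in the gas phase; as its zero a barrier has the reactant at its lowest located minimum. The barrier of this step is 28.4 kcal/mol in the gas phase, 27.9 kcal/mol in a conductor-like polarizable continuum model of acetonitrile: the change of medium shifts the barrier by -0.5 kcal/mol. In the class as counted, 158 steps, the shifts centre on a median of -0.7 kcal/mol, with eight of ten inside -1.2 kcal/mol to -0.1 kcal/mol; this step is one of the counted; it lies within that span. Should a further step of the class come up, the class's rule gives that step's barrier in the conductor-like model of acetonitrile as the one in the gas phase less 0.7 kcal/mol, plus or minus 0.6 kcal/mol, the span's greatest distance from the median; what the margin covers is the shift's spread among the counted steps, not a model's error; with 0.6 kcal/mol of margin on 0.7 kcal/mol, eight cases of ten share the sign of the shift, while its size runs from -1.2 kcal/mol to -0.1 kcal/mol. This step's barrier by the rule is 28.4 kcal/mol less 0.7 kcal/mol, which is 27.7 kcal/mol, while the conductor-like model of acetonitrile gives 27.9 kcal/mol; the two lie 0.2 kcal/mol apart, inside the margin; the barrier in the gas phase, left as it is, lies 0.5 kcal/mol from the value computed in the conductor-like model of acetonitrile.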